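`C[C@@H:1]1[C:7](=O)[CH:5]=[C:2]1C1OCCO1>>C/[CH:1]=[C:2](/C1OCCO1)[CH:5]=[C:7]=O`

`C[C@@H:1]1[C:7](=O)[CH:5]=[C:2]1c1c(F)c(F)c(F)c(F)c1F>>C/[CH:1]=[C:2](/c1c(F)c(F)c(F)c(F)c1F)[CH:5]=[C:7]=O`

The two reactions shown share their class: either one, taken from left to right as drawn, is an electrocyclic ring opening of a cyclobutenone to a vinylketene.

Common to both reactions: the left-hand side is a four-membered carbon ring made of C1, C2, C5 and C7, with C7 as the carbonyl carbon, a methyl group and one hydrogen on C1, and one hydrogen on C5. The right-hand side of each is an open chain: the methyl group on C1, then C2, then C5, then C7, with the oxygen at the end of the chain.

The bond changes are identical in the two members. C7-C1 is gone on the right-hand side. C2-C1 rises to a double bond, C7-C5 rises to a double bond, and C5-C2 drops to a single bond. C7 ends up with two neighbours, C5 and the oxygen, double-bonded to each.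

The one group that differs stands on C2. In the 1,3-dioxolan-2-yl member it is a saturated five-membered ring with two oxygens, attached through the carbon between them. In the pentafluorophenyl member it is a benzene ring carrying five fluorines, attached through its sixth ring carbon. On both sides of each reaction this group sits directly on C2, an atom whose bonds change: on the left-hand side C2 is a member of the four-membered ring, and on the right-hand side C2 is an inner carbon of the chain, between C1 and C5.

Right-hand side less left-hand side, taken between the reactant and the product, each at its lowest located minimum: that is either member's reaction energy; only the kind of energy changes; level and medium stay B3LYP-D3(BJ)/def2-SVP and the gas phase; the same structures, optimised at B3LYP-D3(BJ)/def2-SVP, are used for both kinds of energy, and the harmonic frequencies come from that level; lower means further towards the negative; at 1.0 kcal/mol or less apart, two reaction energies are too close to call; in the zero-point-corrected energy each molecule's electronic energy is raised by the zero-point energy of its harmonic vibrations.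

Taken in electronic energy, the reaction energy is -7.7 kcal/mol in the 1,3-dioxolan-2-yl member's case and 0.5 kcal/mol in the pentafluorophenyl member's, so that the 1,3-dioxolan-2-yl member lies 8.2 kcal/mol lower.

In the zero-point-corrected energy, -8.7 kcal/mol is computed as the reaction energy of the 1,3-dioxolan-2-yl member, -1.0 kcal/mol as that of the pentafluorophenyl member: the 1,3-dioxolan-2-yl member is lower in reaction energy by 7.7 kcal/mol.

The difference, the pentafluorophenyl member's reaction energy less the 1,3-dioxolan-2-yl member's, is itself a reaction energy: that of a formal exchange, the pentafluorophenyl member's reaction run forwards and the 1,3-dioxolan-2-yl member's run backwards.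

From electronic energy to the zero-point-corrected energy, -1.0 kcal/mol is the shift of the 1,3-dioxolan-2-yl member's reaction energy and -1.5 kcal/mol that of the pentafluorophenyl member's; the difference reads +8.2 kcal/mol in electronic energy and +7.7 kcal/mol in the zero-point-corrected energy and so changes by 0.5 kcal/mol.

From 256 reactions of this class 275 pairs were formed and counted: signs aside, the median is 1.1 kcal/mol for a reaction energy's shift and 0.2 kcal/mol for a difference's change, and 0.4 kcal/mol bounds the change in eight pairs out of ten; ranking is possible in electronic energy for 198 pairs: in the zero-point-corrected energy the ranking comes out the same in 193, opposite in none, too close to call in 5; that count includes this pair.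

For a pair of the class that was not counted, take the difference as it stands in electronic energy and use that value in the zero-point-corrected energy: eight pairs out of ten stay within 0.4 kcal/mol; the ranking is kept in 193 of 198 ranked pairs; the 0.2 kcal/mol of a difference compares with 1.1 kcal/mol for a reaction energy on its own: at least double; whether the harmonic treatment is right in itself, these counts do not say.

The rule, applied to this pair, misses by 0.5 kcal/mol, outside the 0.4 kcal/mol allowed; and the 1,3-dioxolan-2-yl member keeps the lower reaction energy from electronic energy to the zero-point-corrected energy.

How often such an estimate holds was counted on some computed cases of the class; for further cases it may hold less often.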